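`O=[C:2]1[C@H:1]2[CH:7]=[C:4](c3ccccc3)[C@@H:5]([O:3]1)[C:11](CO)=[CH:10]2`

The bonds at stake are C1-C2 and C5-O3, in the reaction as drawn: `O=[C:2]1[C@H:1]2[CH:7]=[C:4](c3ccccc3)[C@@H:5]([O:3]1)[C:11](CO)=[CH:10]2>>O=[C:2]=[O:3].OC[c:11]1[cH:5][c:4](-c2ccccc2)[cH:7][cH:1][cH:10]1`. The step drawn here, read from left to right, is a retro-Diels-Alder loss of carbon dioxide from the bicyclic adduct of a 2-pyrone and an alkyne.

What is the molecule on the left? It is a bicycle, `O=[C:2]1[O:3][C@H:5]2[C:11](CO)=[CH:10][C@@H:1]1[CH:7]=[C:4]2c1ccccc1`, with C1 and C5 as its two bridgeheads, each bearing one hydrogen. Three bridges join these bridgeheads. One is a cyclic ester link made of C2 and O3, with a carbonyl oxygen on C2. The other two each hold a carbon-carbon double bond, C7-C4 in one and C10-C11 in the other. A phenyl group stands on C4 and a hydroxymethyl group on C11.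

What stands on the right? There are two molecules. One is carbon dioxide, `O=[C:2]=[O:3]`, built from C2, O3 and the former carbonyl oxygen. The other is `OC[c:11]1[cH:10][cH:1][cH:7][c:4](-c2ccccc2)[cH:5]1`, a benzene ring that carries the phenyl and hydroxymethyl groups on two ring atoms with C5 between them.

Which bonds are gone? C1-C2 breaks, which parts the bridgehead C1 from the carbonyl carbon. C5-O3 breaks, which parts the bridgehead C5 from the ester oxygen.

Which bonds are new? Every pair of atoms bonded on the right is already bonded on the left, so the drawing has no bond forming between separate atoms. C2-O3 rises to a double bond. C1-C7, C1-C10, C4-C5 and C5-C11 gain double-bond character as bonds of the benzene ring, and C7-C4 and C10-C11, drawn double on the left, are bonds of that same ring on the right.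

Everything here is at B3LYP-D3(BJ)/def2-SVP in the gas phase, the geometries and harmonic frequencies too; both reaction energies are differences between the separate, relaxed molecules of the two sides, product side less reactant side; throughout this class one molecule becomes two; each species counts as an ideal gas at 1 atm, 298.15 K. The electronic reaction energy of this step, -44.7 kcal/mol, becomes -58.2 kcal/mol in free energy: the correction amounts to -13.5 kcal/mol. The entropy term alone comes to -12.3 kcal/mol: two molecules move and turn freely where one did, and what was vibration is now free motion; zero-point energy and thermal enthalpy make up the other -1.2 kcal/mol of the correction. Taking every class together, over 8,144 computed steps in which one molecule becomes two, none larger than 24 non-hydrogen atoms, the middle one of the corrections is -15.1 kcal/mol; four in five stay between -17.1 kcal/mol and -13.3 kcal/mol; where no class is known, take 15.1 kcal/mol off the electronic reaction energy and keep a margin of 2.0 kcal/mol. That margin comes from the steps counted, most of which lose a small molecule, and does not hold for every class: many steps that split a molecule take off about 18 kcal/mol. Counting this class alone, 367 steps give a median correction of -13.5 kcal/mol, four in five between -14.4 kcal/mol and -12.9 kcal/mol; this step's own correction lies inside that range. To estimate the reaction energy in free energy of a further step of this class, take 13.5 kcal/mol off its electronic reaction energy and allow 0.9 kcal/mol (how far that range reaches from its median); both margins are on the correction between the two kinds of energy, neither on the level's own error. Worked on this step, the rule by the count of molecules gives -59.8 kcal/mol; computed: -58.2 kcal/mol; 1.6 kcal/mol apart, inside the count's margin of 2.0 kcal/mol. The class's rule on this step: -44.7 kcal/mol less 13.5 kcal/mol gives -58.2 kcal/mol, which is the computed value to the tenth; of the two the class's rule lands nearer.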